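How high a barrier stands between this aryl radical and its new ring? Here is the step as drawn: `C(Oc1[c:8]c(-c2csc3nc(nn32)-c2c(c3cc(c(N4CCN(C)CC4)cc3n(CC)c2)F)=O)ccc1OC)[CH:7]=[CH2:1]>>c12c(c(c(-c3nc4n(c(cs4)-c4[c:8]5c(c(OC)cc4)OC[C@H:7]5[CH2:1])n3)cn1CC)=O)cc(c(N1CCN(C)CC1)c2)F`. As drawn, the step is a five-membered ring closure by an aryl radical on an allyl group.

I read the structures the way I read any scheme, starting at the radical centre. That is C8, a carbon of the benzene ring that also bears the methoxy group. One neighbour of C8 carries the ether oxygen of the allyl group. The other neighbour carries the fused ring system with sulfur and nitrogen in it. The ether oxygen is joined to a methylene group, and that methylene is joined to C7, which has a double bond to the terminal carbon C1.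

One bond forms here: C7-C8. C1-C7 falls to a single bond. In the product, C1 is a methylene carbon with the unpaired electron, hanging off the new ring at C7, and C7 is a stereocentre.

Two questions come out of this drawing. How far apart are C7 and C8 in the transition state? And what has happened to the double bond there? The computation returns C7-C8 at 2.30 Å in the transition state, beside a C1-C7 separation of 1.35 Å at the saddle point. To judge those figures I want the two sides of the step next to them. The bond between C1 and C7 appears as C1-C7 at 1.32 Å at the path's reactant end and as C1-C7 at 1.48 Å at the end of the path. The new bond appears as C7-C8 at 1.53 Å at the product end of the path.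

Now the energy, which is what decides my interest in the step. The neural network potential OrbMol v2 yielded the coordinates and energies. For what comes next, the zero is the reactant-side minimum, with gas-phase free energy (298 K, 1 atm, low modes treated after Grimme). So how high is the climb? The ring closure needs a 3.2 kcal/mol barrier. And where does the step finish? The answer is a -30.0 kcal/mol reaction energy, from the first minimum to the last. The path was traced from one starting conformer. The potential approximates ωB97M-V/def2-TZVPD.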